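We start at the whiteboard with `O[C@@H:2]1CN=C[O:6][CH2:5]1>>O[CH2:2]C/N=C\[O+:6]=[CH-:5]`. Three atoms carry labels here. C2 is a ring carbon and a stereocentre, and it bears the hydroxyl group and one hydrogen. C5 is the methylene carbon next to it, and H5 is one of the two hydrogens on C5. O6 is the ring oxygen bonded to C5 on its other side. The reactant, `O[C@@H:2]1CN=C[O:6][CH2:5]1`, is a six-membered ring. Going round from C2 we pass a methylene carbon, a nitrogen, a carbon doubly bonded to that nitrogen and bearing one hydrogen, then O6, then C5, and we are home again.

Underneath we draw `NC1NC(=O)[NH:1][CH:9]=[CH:7]1>>N[C@H]1NC(=O)[N@@H+:1]2[CH-:9][C@H:7]12`. Three atoms carry labels in the second reaction. N1 is a ring nitrogen with one hydrogen, bonded to a carbonyl carbon on one side and to C9 on the other. C9 and C7 are the two carbons of the ring's double bond, each with one hydrogen. C7 is bonded further to a saturated carbon that bears the amino group. The reactant, `NC1NC(=O)[NH:1][CH:9]=[CH:7]1`, is again a six-membered ring. The carbon with the amino group, a second nitrogen with its hydrogen, and the carbonyl carbon complete it, and the two nitrogens flank the carbonyl group in the manner of a urea.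

Now the changes in the first reaction. H5 moves from one carbon to its neighbour. C5-H5 breaks and C2-H5 forms. C2-C5 breaks in the same step, and the ring is gone. C5-O6 rises to a double bond. We count one bond that forms and two that break. The product, `O[CH2:2]C/N=C\[O+:6]=[CH-:5]`, is an open chain. At one end stands a two-carbon arm with the hydroxyl group, where C2 now holds two hydrogens and has ceased to be a stereocentre. At the other end O6 carries a formal positive charge and C5, left with one hydrogen, a formal negative one. The carbon-nitrogen double bond in the middle of the chain is drawn untouched.

Now the changes in the second reaction. Every atom keeps the neighbours it had. N1-C7 forms, across C9. C9-C7 drops to a single bond. One bond forms and none breaks. The product, `N[C@H]1NC(=O)[N@@H+:1]2[CH-:9][C@H:7]12`, keeps the old ring as its rim and holds a new three-membered ring fused to a five-membered one. N1 now has four bonds and a formal positive charge, and its hydrogen is still on it. C9 keeps its hydrogen and takes a formal negative charge.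

The two are alike in several things that we read off the drawings. Each starts from a neutral six-membered heterocycle. Each ends with a positive charge on a heteroatom and a negative charge on the carbon bonded to it. Each molecule carries seven bonds to hydrogen: one to oxygen and six to carbon in the ring with the hydroxyl group, four to nitrogen and three to carbon in the urea ring. They part in much else. One opens a ring and the other closes one, one has oxygen in the ring and the other has none there, and one moves a hydrogen while the other moves none.

Reading the two lists of bonds side by side, one or more of the bonds that form or break in the first reaction end at a hydrogen atom, in the second reaction none does; both start from one molecule and end as one. The level is ωB97M-V/def2-TZVP on geometries from B3LYP-D3(BJ)/def2-SVP in the gas phase throughout; each barrier is counted from the minimum at the reactant end of the path. Zero-point and thermal terms come from a frequency calculation at B3LYP-D3(BJ)/def2-SVP, at 298.15 K. For the first reaction, in kcal/mol: 93.5 in electronic energy, 88.8 with zero-point energy, 88.8 as an enthalpy, 89.0 as a free energy (harmonic, 1 atm), 88.9 as a free energy (low modes after Grimme, 1 M). The second reaction's barrier in kcal/mol: electronic energy 92.0; with zero-point energy 89.2; enthalpy 89.1; free energy (harmonic, 1 atm) 89.5; free energy (low modes after Grimme, 1 M) 89.3. Moving the standard state from 1 atm to 1 M leaves both free-energy barriers as they are: in each reaction one species goes in and one saddle point comes out. What is left of the last step once the standard state is set aside, -0.1 in the first reaction and -0.2 kcal/mol in the second, is the low modes' treatment after Grimme.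

Taking the ring opening with its travelling hydrogen and the ring closure at nitrogen in turn, the calculation finds that adding zero-point energy moves the first reaction's barrier by -4.7 and the second reaction's by -2.8 kcal/mol: the first reaction's step is the lower by 1.9 kcal/mol. Where C5-H5 breaks, the count of bonds to hydrogen comes into play: the first reaction has seven modes above 2,500 cm-1 in the reactant and six at the saddle point; the second has seven and seven; in both the first count equals the number of bonds to hydrogen atoms. Turning to the seven bonds to hydrogen in each molecule, we read that of the two zero-point steps the modes above 2,500 cm-1 give -4.7 in the first reaction and -0.4 kcal/mol in the second, 4.3 kcal/mol apart, the lower in the first reaction; all other modes together give 0.0 in the first and -2.4 kcal/mol in the second. Our pair has a hydrogen on the move in one member alone, and as in 79 of 100 pairs of this kind, the reaction with a hydrogen among the atoms whose bonds form or break has the lower zero-point step. The modes above 2,500 cm-1 are the stretches of the bonds to hydrogen; in the first reaction the hydrogen whose bond breaks has no such stretch at the saddle point, and that stretch's zero-point energy comes off the barrier. We place the ring opening among its relatives: among the 830 reactions from one molecule, where a hydrogen goes from carbon to carbon, the zero-point step has a median of -3.7 and its first and last tenth at -5.2 and -2.7 kcal/mol: the first reaction's, -4.7 kcal/mol, lies between these two tenths. The closure at nitrogen has relatives too: -2.8 kcal/mol is the second reaction's zero-point step; the 665 reactions from one molecule with no hydrogen among the atoms whose bonds form or break, whose changing bonds close a ring of three, have a median of -1.8, with the first tenth at -2.6 and the last at -1.0 kcal/mol: it lies below the first. Lastly, with ring opening and ring closure side by side once again, in electronic energy the first reaction's barrier is the higher by 1.5 kcal/mol; in free energy (low modes after Grimme, 1 M) the two lie within 1.0 kcal/mol of each other: the gap has closed to within that mark.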